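In `C[c:6]1[n:3][n:11][cH:8][n:10][n:5]1.CCO[C:4]#[CH:7]>>CCO[C:4]1=[CH:7][C@H:8]2[N:11]=[N:3][C@:6]1(C)[N:5]=[N:10]2`, a methyl group sits on C6 and a hydrogen on C8 of the azine, and an ethoxy group sits on C4 and a hydrogen on C7 of the alkyne. The step drawn here, read from left to right, is a Diels-Alder reaction of an azine with an alkyne. The azine is a ring of six atoms, four of them nitrogen and two of them carbon, and the nitrogens stand in adjacent pairs. Two nitrogens therefore separate C6 from C8 on either way round the ring. The alkyne is terminal, with C7 as the end carbon of its triple bond. The two ring carbons of the azine differ, as do the two ends of the alkyne, so two pairings are possible. The pairing drawn has two new bonds: C6-C4 joins the carbon bearing the methyl group to the carbon bearing the ethoxy group, and C8-C7 joins the two carbons that bear hydrogen. C4-C7 drops to a double bond. N3-N11 and N5-N10 rise to double bonds. C6-N3, C6-N5, N10-C8 and N11-C8 drop to single bonds. The product is one bicyclic molecule that holds every atom of both reactants. C6 and C8 are its bridgehead carbons, drawn as stereocentres and linked by three bridges of two atoms each: N3 and N11, N5 and N10, C4 and C7. Throughout this class two molecules become one; geometries, harmonic frequencies and energies are all computed at B3LYP-D3(BJ)/def2-SVP in the gas phase; the two reaction energies told here are taken between the separate, relaxed molecules of the two sides, as the product side's energy less the reactant side's. The electronic reaction energy of this step, -48.3 kcal/mol, becomes -44.6 kcal/mol with zero-point energy: the correction amounts to +3.7 kcal/mol. The correction is a change in zero-point energy, the energy that every vibration keeps even at absolute zero: where two molecules join, part of their translation and rotation turns into new vibrations, which add to the product side's zero-point energy. Over 30,156 computed steps of every class in which two molecules become one (up to 28 non-hydrogen atoms), the correction has a median of +4.5 kcal/mol, and four in five lie between +3.4 kcal/mol and +5.6 kcal/mol; for a step whose class is not counted, that gives the rule by the count of molecules: electronic reaction energy plus 4.5 kcal/mol, margin 1.1 kcal/mol. That margin comes from the classes counted, most of them cycloadditions, and holds less often outside them. For the 182 steps counted in this class alone the correction has a median of +3.5 kcal/mol and spans +3.0 kcal/mol to +3.9 kcal/mol in four cases of five; this step's own correction lies inside that range. On a further step of the class the estimate of the reaction energy with zero-point energy is its electronic reaction energy plus 3.5 kcal/mol, with a margin of 0.5 kcal/mol (how far that range reaches from its median: at least four in five of the counted steps stay within that margin); both margins are on the correction between the two kinds of energy, neither on the level's own error. On this step the rule by the count of molecules gives -43.8 kcal/mol against -44.6 kcal/mol computed: 0.8 kcal/mol apart, inside the count's margin of 1.1 kcal/mol. The class's rule, worked likewise: -48.3 kcal/mol plus 3.5 kcal/mol gives -44.8 kcal/mol, and that lies 0.2 kcal/mol from the computed -44.6 kcal/mol, inside the class's margin of 0.5 kcal/mol; on this step the class's rule is the closer of the two.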